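The bonds to account for in `CO[C:1]1=[C:9](Cl)[CH2:8][N:4]=[N:2][CH2:7]1>>CO[C:1]([C:9](Cl)=[CH2:8])=[CH2:7].[N:4]#[N:2]` are C8-N4 and C7-N2, and both break. The step drawn here, read from left to right, is a retro-Diels-Alder loss of dinitrogen from a 3,6-dihydropyridazine to a diene. The reactant `CO[C:1]1=[C:9](Cl)[CH2:8][N:4]=[N:2][CH2:7]1` is a six-membered ring of four carbons and two adjacent nitrogens. A double bond joins C1 and C9, and another joins N2 and N4. C7 and C8 are methylene carbons, each bonded to one nitrogen of the ring. C1 carries a methoxy group and C9 a chlorine atom. The product side holds two molecules: the open-chain diene `[CH2:8]=[C:9](Cl)[C:1](=[CH2:7])OC` and dinitrogen `[N:4]#[N:2]`. In the diene, C8-C9 rises to a double bond, and C1-C7 likewise rises to a double bond, with C8 and C7 as its two methylene ends. C9-C1 drops to a single bond, the central link of the chain. N2-N4 rises to a triple bond in dinitrogen. One set of geometries, optimised at B3LYP-D3(BJ)/def2-SVP, serves both levels; the comparison is of electronic energies in the gas phase; each reaction energy is taken between the separate, relaxed molecules of the two sides. At B3LYP/def2-SVP this step's reaction energy is -39.5 kcal/mol; at B3LYP-D3(BJ)/def2-SVP it is -35.5 kcal/mol, a shift of +4.0 kcal/mol. Over 345 counted steps of this class, the shift has a median of +3.9 kcal/mol, eight of ten from +3.3 kcal/mol to +5.6 kcal/mol; among those counted, this step lies inside that span. For a further step in this class, its reaction energy at B3LYP/def2-SVP plus 3.9 kcal/mol stands for the one at B3LYP-D3(BJ)/def2-SVP, allowing 1.7 kcal/mol (how far that span reaches from its median); the margin is on the shift between the two levels alone, not on how accurate either level is. Worked on this step, -39.5 kcal/mol plus 3.9 kcal/mol makes -35.6 kcal/mol, where B3LYP-D3(BJ)/def2-SVP gives -35.5 kcal/mol; the two values lie 0.1 kcal/mol apart, inside the margin. This step's reaction energy is better taken from ωB97M-V/def2-TZVP, which on the same geometries gives -41.5 kcal/mol.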